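`C[SiH2:5][CH2:7]/[CH:8]=[CH:1]/c1ccccc1`

The silicon atom Si5 carries a methyl group and two hydrogens, and it sits on the methylene carbon C7. C7 is bonded to C8, and C8 is joined by a double bond to C1, which carries a phenyl ring and one hydrogen. The step as drawn is `C[SiH2:5][CH2:7]/[CH:8]=[CH:1]/c1ccccc1>>C[SiH2:5][C@@H:1](c1ccccc1)[CH:8]=[CH2:7]`.

Which bonds must change between the two sides? The Si5-C1 bond forms and the Si5-C7 bond breaks. C8-C1 drops to a single bond, and C7-C8 rises to a double bond. On the product side, C1 bears the silicon atom, the phenyl ring and a vinyl group made up of C8 and C7.

As drawn, from left to right, this step is a 1,3-silyl shift of an allylsilane.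

Where do the structures come from? The saddle point and the minima on both sides were optimised at B3LYP-D3(BJ)/def2-SVP in gas phase. Every other level in this text is a single point on those structures.

How high is the saddle point, and where does the product stand? The setting, unless another is named: electronic energy, B3LYP-D3(BJ)/def2-SVP, the gas phase; a barrier is measured from the reactant at its lowest located minimum. For this rearrangement the calculation gives a barrier of 47.6 kcal/mol at B3LYP-D3(BJ)/def2-SVP in the gas phase, in electronic energy, above the reactant at its lowest located minimum. The two ends of the path are related by a reaction energy of 5.9 kcal/mol at B3LYP-D3(BJ)/def2-SVP in the gas phase, in electronic energy, between the reactant and the product, each at its lowest located minimum.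

What does the same functional give with the dispersion term left out? The step then has a barrier of 49.7 kcal/mol at B3LYP/def2-SVP//B3LYP-D3(BJ)/def2-SVP in the gas phase, in electronic energy, above the reactant at its lowest located minimum. Its two ends are related by a reaction energy of 8.5 kcal/mol at B3LYP/def2-SVP//B3LYP-D3(BJ)/def2-SVP in the gas phase, in electronic energy, between the reactant and the product, each at its lowest located minimum. At B3LYP-D3(BJ)/def2-SVP, in electronic energy, the D3(BJ) dispersion term lowers the barrier, counted from the reactant at its lowest located minimum, by 2.1 kcal/mol.

Now the basis set, with the functional kept: what does a second basis set of the same size class of question, B3LYP-D3(BJ)/6-31G(d), give? Here the step has a barrier of 47.9 kcal/mol at B3LYP-D3(BJ)/6-31G(d)//B3LYP-D3(BJ)/def2-SVP in the gas phase, in electronic energy, above the reactant at its lowest located minimum. The two ends stand at a reaction energy of 5.8 kcal/mol at B3LYP-D3(BJ)/6-31G(d)//B3LYP-D3(BJ)/def2-SVP in the gas phase, in electronic energy, between the reactant and the product, each at its lowest located minimum. With B3LYP-D3(BJ)/def2-SVP as the reference, B3LYP-D3(BJ)/6-31G(d)//B3LYP-D3(BJ)/def2-SVP moves the barrier, counted from the reactant at its lowest located minimum, by no more than 0.3 kcal/mol, which counts as about the same, in electronic energy in the gas phase.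

And a third basis set, B3LYP-D3(BJ)/def2-TZVP? On the same structures the step shows a barrier of 46.4 kcal/mol at B3LYP-D3(BJ)/def2-TZVP//B3LYP-D3(BJ)/def2-SVP in the gas phase, in electronic energy, above the reactant at its lowest located minimum. For the two ends there is a reaction energy of 5.3 kcal/mol at B3LYP-D3(BJ)/def2-TZVP//B3LYP-D3(BJ)/def2-SVP in the gas phase, in electronic energy, between the reactant and the product, each at its lowest located minimum. With B3LYP-D3(BJ)/def2-SVP as the reference, B3LYP-D3(BJ)/def2-TZVP//B3LYP-D3(BJ)/def2-SVP gives a barrier, counted from the reactant at its lowest located minimum, that is 1.2 kcal/mol lower, in electronic energy in the gas phase.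

What remains are two other functionals, taken one after the other. What does M06-2X/def2-TZVP say of this saddle point? It yields a barrier of 45.0 kcal/mol at M06-2X/def2-TZVP//B3LYP-D3(BJ)/def2-SVP in the gas phase, in electronic energy, above the reactant at its lowest located minimum. The ends of the path come out with a reaction energy of 4.7 kcal/mol at M06-2X/def2-TZVP//B3LYP-D3(BJ)/def2-SVP in the gas phase, in electronic energy, between the reactant and the product, each at its lowest located minimum. With B3LYP-D3(BJ)/def2-SVP as the reference, M06-2X/def2-TZVP//B3LYP-D3(BJ)/def2-SVP gives a barrier, counted from the reactant at its lowest located minimum, that is 2.6 kcal/mol lower, in electronic energy in the gas phase.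

Last, what does ωB97X-D/def2-SVP say? This single point yields a barrier of 49.7 kcal/mol at ωB97X-D/def2-SVP//B3LYP-D3(BJ)/def2-SVP in the gas phase, in electronic energy, above the reactant at its lowest located minimum. For the ends of the path it has a reaction energy of 5.2 kcal/mol at ωB97X-D/def2-SVP//B3LYP-D3(BJ)/def2-SVP in the gas phase, in electronic energy, between the reactant and the product, each at its lowest located minimum. With B3LYP-D3(BJ)/def2-SVP as the reference, ωB97X-D/def2-SVP//B3LYP-D3(BJ)/def2-SVP gives a barrier, counted from the reactant at its lowest located minimum, that is 2.1 kcal/mol higher, in electronic energy in the gas phase.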